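`[N-:3]=[N+:5]=[O:7].CC(=O)N(C)[CH:2]=[CH2:9]>>CC(=O)N(C)[C@@H:2]1[N:3]=[N:5][O:7][CH2:9]1`

`[N-:3]=[N+:5]=[O:7].CC(C)(C)[CH:2]=[CH2:9]>>CC(C)(C)[C@H:2]1[N:3]=[N:5][O:7][CH2:9]1`

Taken from left to right as drawn, each of the two reactions is a 1,3-dipolar cycloaddition of nitrous oxide to an alkene.

The single change between the two: the group on C2, acetyl(methyl)amino in the acetyl(methyl)amino member and tert-butyl in the tert-butyl member. The left-hand side of each holds two separate molecules. One is nitrous oxide, a chain N3, N5, O7, drawn with a negative charge on N3 and a positive charge on N5. The other is the alkene with its double bond C9-C2: C9 is a methylene end, and C2 holds one hydrogen and the group. The right-hand side of each holds one molecule, a five-membered ring that runs C2, N3, N5, O7, C9 and back to C2, drawn with no formal charges. Two bonds form, the same in both members: O7-C9 and N3-C2. No pair of bonded atoms comes apart. O7-N5 drops to a single bond, and so does C9-C2. The group stands directly on C2 on both sides, an atom whose bonds change, and on the right-hand side C2 is the ring carbon between N3 and C9. In the acetyl(methyl)amino member the group's nitrogen is the atom attached to C2, and it carries the methyl and the acetyl. In the tert-butyl member the attached atom is a carbon that carries three methyl groups.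

The four reaction energies are electronic energies, computed for the gas phase; one definition serves both members: right-hand side less left-hand side, taken between the separate, relaxed molecules of the two sides; reaction energies are ranked with their signs, the more negative being the lower, and not ranked at 1.0 kcal/mol or less apart; the four numbers rest on the structures optimised at B3LYP-D3(BJ)/def2-SVP.

At B3LYP/def2-SVP, 1.9 kcal/mol is computed as the reaction energy of the acetyl(methyl)amino member, -4.4 kcal/mol as that of the tert-butyl member; the difference comes to 6.3 kcal/mol, and the lower value belongs to the tert-butyl member.

The reaction energies at B3LYP-D3(BJ)/def2-SVP are -2.6 kcal/mol (the acetyl(methyl)amino member) and -9.3 kcal/mol (the tert-butyl member); the difference comes to 6.7 kcal/mol, and the lower value belongs to the tert-butyl member.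

On paper, the tert-butyl member's reaction forwards and the acetyl(methyl)amino member's backwards add up to an exchange, whose energy is the tert-butyl member's reaction energy less the acetyl(methyl)amino member's.

On going from B3LYP/def2-SVP to B3LYP-D3(BJ)/def2-SVP the reaction energy of the acetyl(methyl)amino member shifts by -4.5 kcal/mol, the one of the tert-butyl member by -4.9 kcal/mol: the difference goes from -6.3 kcal/mol to -6.7 kcal/mol, a change of 0.4 kcal/mol.

The count for this class covers 245 pairs built from 216 reactions: the median sizes are 4.9 kcal/mol for the shift of a reaction energy and 0.5 kcal/mol for the change of a difference; in eight pairs out of ten the change stays at 0.9 kcal/mol or less; a lower member can be named at B3LYP/def2-SVP in 181 pairs: at B3LYP-D3(BJ)/def2-SVP the same member is lower in 165, the other in none, and the call is too close in 16; this pair is one of the pairs counted for the class.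

Given a further pair from this class, the difference at B3LYP-D3(BJ)/def2-SVP can be put equal to the one at B3LYP/def2-SVP, a rule that is off by 0.9 kcal/mol or less eight times out of ten; in 165 of the 181 ranked pairs the lower member stays the same; one reaction energy alone shifts by 4.9 kcal/mol in the median, at least double the 0.5 kcal/mol of a difference; the counts compare one setting with the other and give no verdict on either level.

Carried over unchanged, this pair's difference would be off by 0.4 kcal/mol, within the 0.9 kcal/mol allowed; and the tert-butyl member keeps the lower reaction energy from B3LYP/def2-SVP to B3LYP-D3(BJ)/def2-SVP.

How often such an estimate holds was counted on some computed cases of the class; for further cases it may hold less often.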